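Let us begin with the ring of six reacting atoms at the saddle point, and for that we need the reaction on the board: `CS(=O)(=O)[C:5]([CH:2]=[CH2:8])=[CH2:6].FC(F)C[CH:3]=[O:1]>>CS(=O)(=O)[C:5]1=[CH:2][CH2:8][C@H:3](CC(F)F)[O:1][CH2:6]1`. We walk round that ring at the saddle point: C8, C2, C5, C6, O1, C3, and back to C8. C8 and C6 are the two methylene ends of `[CH2:8]=[CH:2][C:5](=[CH2:6])S(C)(=O)=O`, and C3 and O1 are the carbonyl atoms of `[O:1]=[CH:3]CC(F)F`. C5 carries the methylsulfonyl group, and C3 carries the difluoroethyl group. Two bonds form: C8-C3 and C6-O1. C2-C5 rises to a double bond. C8-C2 drops to a single bond, C5-C6 drops to a single bond, and C3-O1 drops to a single bond. What we reach is `CS(=O)(=O)C1=CC[C@H](CC(F)F)OC1`.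

As drawn, from left to right, this step is a hetero-Diels-Alder reaction of a diene with a heterodienophile. In the calculation, the saddle point is exo.

Now our questions. How high does this saddle point stand above the two separated molecules? How much energy lies between the two sides of the step? And how far do these numbers differ from level to level?

The saddle point and the minima on both sides are optimised at B3LYP-D3(BJ)/def2-SVP, and every other level we take up is a single point on those geometries. Here the level is B3LYP-D3(BJ)/def2-SVP in the gas phase, energies are told in electronic energy and a barrier is measured from the separated molecules, save where something else is named.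

We start from the level of the geometries. The calculation gives a barrier that comes to 14.4 kcal/mol in electronic energy above the separated molecules at B3LYP-D3(BJ)/def2-SVP in the gas phase. For the two sides of the step we write down a reaction energy of -31.6 kcal/mol in electronic energy between the separate, relaxed molecules of the two sides at B3LYP-D3(BJ)/def2-SVP in the gas phase.

Next we keep the functional of the geometries and take another basis set. On those geometries we now have a barrier that comes to 13.0 kcal/mol in electronic energy above the separated molecules at B3LYP-D3(BJ)/6-31G(d)//B3LYP-D3(BJ)/def2-SVP in the gas phase. Beside it we note a reaction energy of -31.8 kcal/mol in electronic energy between the separate, relaxed molecules of the two sides at B3LYP-D3(BJ)/6-31G(d)//B3LYP-D3(BJ)/def2-SVP in the gas phase. From B3LYP-D3(BJ)/def2-SVP to B3LYP-D3(BJ)/6-31G(d)//B3LYP-D3(BJ)/def2-SVP the barrier, counted from the separated molecules, falls by 1.4 kcal/mol; both barriers are in electronic energy in the gas phase.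

Now we stay with that basis set and change the functional. Here we find a barrier that comes to 16.2 kcal/mol in electronic energy above the separated molecules at M06-2X/6-31G(d)//B3LYP-D3(BJ)/def2-SVP in the gas phase. The two sides stand at a reaction energy of -37.8 kcal/mol in electronic energy between the separate, relaxed molecules of the two sides at M06-2X/6-31G(d)//B3LYP-D3(BJ)/def2-SVP in the gas phase. From B3LYP-D3(BJ)/def2-SVP to M06-2X/6-31G(d)//B3LYP-D3(BJ)/def2-SVP the barrier, counted from the separated molecules, rises by 1.8 kcal/mol; both barriers are in electronic energy in the gas phase.

We go back to the basis set of the geometries and bring in a third functional. On the board goes a barrier that comes to 12.9 kcal/mol in electronic energy above the separated molecules at PBE0-D3(BJ)/def2-SVP//B3LYP-D3(BJ)/def2-SVP in the gas phase. With it goes a reaction energy of -40.5 kcal/mol in electronic energy between the separate, relaxed molecules of the two sides at PBE0-D3(BJ)/def2-SVP//B3LYP-D3(BJ)/def2-SVP in the gas phase. From B3LYP-D3(BJ)/def2-SVP to PBE0-D3(BJ)/def2-SVP//B3LYP-D3(BJ)/def2-SVP the barrier, counted from the separated molecules, falls by 1.5 kcal/mol; both barriers are in electronic energy in the gas phase.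

That third functional now gets a further basis set. On the same geometries we get a barrier that comes to 16.7 kcal/mol in electronic energy above the separated molecules at PBE0-D3(BJ)/def2-TZVP//B3LYP-D3(BJ)/def2-SVP in the gas phase. For the two sides we have a reaction energy of -36.1 kcal/mol in electronic energy between the separate, relaxed molecules of the two sides at PBE0-D3(BJ)/def2-TZVP//B3LYP-D3(BJ)/def2-SVP in the gas phase. From B3LYP-D3(BJ)/def2-SVP to PBE0-D3(BJ)/def2-TZVP//B3LYP-D3(BJ)/def2-SVP the barrier, counted from the separated molecules, rises by 2.3 kcal/mol; both barriers are in electronic energy in the gas phase.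

One level remains, with a fourth functional on that same basis set. On those geometries we arrive at a barrier that comes to 22.6 kcal/mol in electronic energy above the separated molecules at ωB97X-D/def2-TZVP//B3LYP-D3(BJ)/def2-SVP in the gas phase. The two sides come out at a reaction energy of -31.9 kcal/mol in electronic energy between the separate, relaxed molecules of the two sides at ωB97X-D/def2-TZVP//B3LYP-D3(BJ)/def2-SVP in the gas phase. From B3LYP-D3(BJ)/def2-SVP to ωB97X-D/def2-TZVP//B3LYP-D3(BJ)/def2-SVP the barrier, counted from the separated molecules, rises by 8.2 kcal/mol; both barriers are in electronic energy in the gas phase.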